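Exam question: what happens along the path of the step `Fc1ccc([N:3]=[N+:4]=[N-:5])cc1.COC(=O)C[C:9]#[CH:1]>>COC(=O)C[c:9]1[n:5][n:4][n:3](-c2ccc(F)cc2)[cH:1]1`, from the bonds that must change to the height of the climb?

The answer starts from the structures as drawn. In the azide `Fc1ccc([N:3]=[N+:4]=[N-:5])cc1`, the chain of nitrogen atoms runs N3, N4, N5. N3 is the atom bonded to the benzene ring, and that ring carries a fluorine atom para to N3. N4 bears the formal positive charge. N5, the free end of the chain, bears the formal negative charge. In the alkyne `COC(=O)C[C:9]#[CH:1]`, C1 and C9 are the two carbons of the triple bond. C1 is the terminal carbon and carries one hydrogen. C9 carries a methylene group, and that methylene group joins it to the methyl ester group.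

On the right of the arrow, C1 is bonded to N3 and C9 is bonded to N5. Two bonds form, N3-C1 and N5-C9. C1 and C9 stay bonded to each other, and N4 stays between N3 and N5. The fluorophenyl group remains on N3, so the new ring has that group on one nitrogen atom. C1 keeps its hydrogen and C9 keeps the side chain with the ester group. The product `COC(=O)Cc1cn(-c2ccc(F)cc2)nn1` holds a five-membered ring of three nitrogen atoms and two carbon atoms.

The step drawn here, read from left to right, is a 1,3-dipolar cycloaddition of an azide to an alkyne.

The path can now be followed from the reactant end. Here the level is B3LYP-D3(BJ)/def2-SVP in the gas phase, energies are told in electronic energy and a barrier is measured from the complex of the two partners, save where something else is named. The bond orders are of Wiberg's kind, in the IAO basis. The path has a single stage.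

The atoms to watch are N3 with C1 and N5 with C9. In the calculation, at 2% of the stretch of the path in which the bonds change, the electronic energy at B3LYP-D3(BJ)/def2-SVP in the gas phase is 16.0 kcal/mol above the complex of the two partners, with N3-C1 at 2.46 Å (bond order 0.07), N5-C9 at 2.53 Å (0.07).

Where does the transition state lie? 30% of the stretch of the path in which the bonds change lies before the transition state.

How far have the two forming bonds come there? At the transition state the two forming bonds stand, on average, at 22% of their change in bond order; under 40% counts as early and over 60% as late, so it is early; the per cent of the stretch measures something else, the place on the way.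

How high is the barrier? The calculation gives a 21.7 kcal/mol barrier at B3LYP-D3(BJ)/def2-SVP in the gas phase, in electronic energy, above the complex of the two partners. Beside it stands a 25.0 kcal/mol barrier at ωB97M-V/def2-TZVP//B3LYP-D3(BJ)/def2-SVP in the gas phase, in electronic energy, above the complex of the two partners.

Now the pair N3-C1 and N5-C9 again. At 76% of the stretch of the path in which the bonds change, the electronic energy at B3LYP-D3(BJ)/def2-SVP in the gas phase is 14.2 kcal/mol below the complex of the two partners, with N3-C1 at 1.73 Å (bond order 0.89), N5-C9 at 1.60 Å (0.99).

At 76% of that stretch the path is not yet at its end: the energy there lies 51.2 kcal/mol above the minimum at the product end of the path. The step has a reaction energy of -65.4 kcal/mol at B3LYP-D3(BJ)/def2-SVP in the gas phase, in electronic energy, between the minima at the two ends of the path.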